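Can you take me through this step, and then tell me how far its barrier depends on the kind of calculation?

Let us begin with what the drawing gives you, the groups on and beside the reacting atoms: `c1cc(/[CH:9]=[CH:6]/[CH2:8][B:7]2OCCO2)ccn1>>c1cc([C@@H:9]([CH:6]=[CH2:8])[B:7]2OCCO2)ccn1`. As drawn, from left to right, this step is a 1,3-borotropic shift of an allylboron compound.

On the left, C9 carries a pyridine ring and one hydrogen, and a double bond joins it to C6, which has one hydrogen of its own. The pyridine ring is six-membered, with five carbons and one nitrogen, and the nitrogen stands para to the carbon that holds the chain. Across the double bond, the pyridine ring and C8 are drawn trans. C8 is a methylene carbon with two hydrogens, and it links C6 to B7. The boron atom B7 has three bonds in the drawing: one to C8 and two to oxygen atoms. The boron ring has five members: boron, two oxygens and the two methylene carbons that bridge the oxygens. Neither molecule carries a formal charge, and the two are isomers.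

Now take the changes between the labelled atoms. One bond forms, one breaks, and two change their order. B7-C9 forms, a new bond from boron to the carbon that holds the pyridine ring. B7-C8 breaks, which leaves C8 free of boron. C6-C9 drops to a single bond, and C8-C6 rises to a double bond.

The product has a vinyl group, made of C6 and C8, on C9, and C8 is now its terminal methylene. C9 bears hydrogen, the pyridine ring, boron and C6, four different groups, and the drawing gives this new stereocentre one configuration.

Counted from the reactant at its lowest located minimum: electronic energies, gas phase, geometries from B3LYP-D3(BJ)/def2-SVP throughout. This step's barrier is 38.6 kcal/mol at M06-2X/def2-TZVP and 40.2 kcal/mol at ωB97M-V/def2-TZVP: it moves by +1.6 kcal/mol. The class's own record, 87 steps computed alike: a median move of +1.6 kcal/mol, eight of ten from +1.2 kcal/mol to +1.8 kcal/mol: this step lies inside that span. In eight of ten or more of these steps the class's median, added to the barrier at M06-2X/def2-TZVP, gave the barrier at ωB97M-V/def2-TZVP to within 0.4 kcal/mol: on a next step of the class computed alike allow for that much. For this step the sum is 40.2 kcal/mol and the barrier at ωB97M-V/def2-TZVP 40.2 kcal/mol: 0.0 kcal/mol apart, within the allowance; without the median added the miss is 1.6 kcal/mol; this step is itself among the 87 steps counted.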